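Student: How high is the barrier for this ring to lose its nitrogen, and which number should I quote?

Tutor: Start with the drawing: `F[C:2]1=[C:8](Cl)[CH2:4][N:5]=[N:7][CH2:3]1>>F[C:2]([C:8](Cl)=[CH2:4])=[CH2:3].[N:5]#[N:7]`. The fluorine sits on C2 and the chlorine on C8, and these two carbons share the ring double bond. Beside them stand two methylene carbons, C3 attached to C2 and C4 attached to C8. Each methylene carbon is bonded to one nitrogen, C3 to N7 and C4 to N5, and the two nitrogens share a double bond. So the halogens stand on the ring alkene, one carbon away from the bonds to nitrogen.

Compare the two sides. C4-N5 and C3-N7 break, C4-C8 and C2-C3 rise to double bonds, C8-C2 drops to a single bond, and N7-N5 rises to a triple bond.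

The step drawn here, read from left to right, is a retro-Diels-Alder loss of dinitrogen from a 3,6-dihydropyridazine to a diene.

The forecaster reasoned that both carbon-nitrogen bonds would break at once through a synchronous transition state. The forecaster thought that a halogen on the ring alkene would slightly weaken its pi bond and lower the barrier a little. The forecaster reasoned that the nitrogen triple bond and one new pi bond would outweigh the two carbon-nitrogen bonds lost, which should make the step strongly downhill.

Now for your number, and the convention comes first: barriers are counted from the reactant at its lowest located minimum; unless something else is named they are given in electronic energy, in the gas phase, at ωB97M-V/def2-TZVP//B3LYP-D3(BJ)/def2-SVP. The calculation finds a barrier in electronic energy above the reactant at its lowest located minimum at ωB97M-V/def2-TZVP//B3LYP-D3(BJ)/def2-SVP in the gas phase that comes to 12.7 kcal/mol. The blind forecast of 28.0 kcal/mol for the barrier in electronic energy above the reactant at its lowest located minimum at ωB97M-V/def2-TZVP//B3LYP-D3(BJ)/def2-SVP in the gas phase was 15.3 kcal/mol too high.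

You can quote this same saddle point in several ways. Zero-point energy is the energy of vibration that a molecule keeps even in its lowest vibrational state. Bringing it in, the step has a barrier in electronic energy with zero-point energy above the reactant at its lowest located minimum at ωB97M-V/def2-TZVP//B3LYP-D3(BJ)/def2-SVP in the gas phase that comes to 10.8 kcal/mol. The next rung is a barrier in enthalpy above the reactant at its lowest located minimum at ωB97M-V/def2-TZVP//B3LYP-D3(BJ)/def2-SVP in the gas phase that comes to 10.8 kcal/mol. Then comes a barrier in free energy (harmonic, 1 atm) above the reactant at its lowest located minimum at ωB97M-V/def2-TZVP//B3LYP-D3(BJ)/def2-SVP in the gas phase that comes to 11.3 kcal/mol. A new treatment of the low modes brings a barrier in free energy (low modes after Grimme, 1 atm) above the reactant at its lowest located minimum at ωB97M-V/def2-TZVP//B3LYP-D3(BJ)/def2-SVP in the gas phase that comes to 11.0 kcal/mol. The standard state is the final setting, and with it comes a barrier in free energy (low modes after Grimme, 1 M) above the reactant at its lowest located minimum at ωB97M-V/def2-TZVP//B3LYP-D3(BJ)/def2-SVP in the gas phase that comes to 11.0 kcal/mol.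

Where does the step lead? Your first figure is a -33.9 kcal/mol reaction energy in electronic energy between the minima at the two ends of the path at B3LYP-D3(BJ)/def2-SVP in the gas phase. The second is a -39.1 kcal/mol reaction energy in electronic energy between the minima at the two ends of the path at ωB97M-V/def2-TZVP//B3LYP-D3(BJ)/def2-SVP in the gas phase. The third is a -40.6 kcal/mol reaction energy in electronic energy between the separate, relaxed molecules of the two sides at ωB97M-V/def2-TZVP//B3LYP-D3(BJ)/def2-SVP in the gas phase. The blind forecast of -45.0 kcal/mol for the reaction energy in electronic energy between the separate, relaxed molecules of the two sides at ωB97M-V/def2-TZVP//B3LYP-D3(BJ)/def2-SVP in the gas phase was 4.4 kcal/mol too low.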